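In `C[c:8]1[n:5][cH:4][c:6](O)[nH:1]1>>[H]/[N:1]=[C:6](\O)[C@@H:4]1[N:5]=[C:8]1C` one bond has to be made, C8-C4, and one has to be broken, C8-N1. Steps of two public data sets, computed anew, with the same pattern of forming, breaking and order-changing bonds between the same elements make up its class.

The starting material is an imidazole, a five-membered ring that runs C8, N5, C4, C6, N1 and back to C8. C8 is bonded to both ring nitrogens and carries a methyl group. N5 is the ring nitrogen with no hydrogen on it. C4 is the one ring carbon with a hydrogen. C6 carries a hydroxy group, and its neighbour N1 carries a hydrogen. As drawn, the double bonds of the ring are C8-N5 and C4-C6, and N1 is held by single bonds to C8 and C6.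

C8 and C4 are both bonded to N5, so the new bond C8-C4 closes a three-membered ring of C8, C4 and N5. C8-N1 breaks, so the five-membered ring is lost. C4-C6 drops to a single bond, and C6-N1 rises to a double bond. C8-N5 is drawn double on both sides of the arrow and N5-C4 is drawn single on both sides. No hydrogen changes its atom in the step as drawn.

The product is a three-membered ring with a carbon-nitrogen double bond in it. C8 now bears C4 in place of N1, next to its methyl group. C4 carries four different groups, and the product is drawn with one configuration there. The open chain on C4 ends in C6, which bears the hydroxy group and a double bond to N1, and N1 still has its hydrogen.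

Gas phase, electronic energies, barriers from the minimum at the reactant end of the path; the geometries come from B3LYP-D3(BJ)/def2-SVP. This step's barrier is 93.8 kcal/mol at B3LYP/def2-SVP and 93.6 kcal/mol at B3LYP-D3(BJ)/def2-SVP: it moves by -0.2 kcal/mol. Its class, 52 steps computed alike, has a median of +0.2 kcal/mol for that change, with eight of ten from -0.2 kcal/mol to +0.5 kcal/mol: this step lies at the lower edge of that span. Between B3LYP/def2-SVP and B3LYP-D3(BJ)/def2-SVP the class's median move is small, +0.2 kcal/mol: on a next step of this class computed alike it is the allowance that counts: 0.4 kcal/mol around the barrier at B3LYP/def2-SVP with the median added, as in eight of ten or more of these steps. On this step itself 93.8 kcal/mol with the median added gives 94.0 kcal/mol, 0.4 kcal/mol from the 93.6 kcal/mol at B3LYP-D3(BJ)/def2-SVP: within that allowance; without the median added the miss is 0.2 kcal/mol; this step is one of the 52 steps counted.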